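Look first at what surrounds the reacting atoms in `[c:3]1c(OC[CH:9]=[CH2:1])c([C@H]2[C@H]3[C@@H](CCC2)CCCC3)cc(-c2ccc3c(ccc(C(=O)O)c3)c2)c1>>c12ccc(cc1ccc(c2)-c1cc(c2OC[CH:9][CH2:1][c:3]2c1)[C@@H]1CCC[C@@H]2[C@H]1CCCC2)C(O)=O`. C3 is the radical carbon of the aryl ring. One ring neighbour of C3 carries the oxygen of the allyl group, and the ring carbon beyond that one holds a saturated bicyclic group. The other ring neighbour of C3 bears only hydrogen, and a naphthalene unit with a carboxylic acid group stands on the carbon beyond it. C1 is the terminal carbon of the allyl group, C9 its inner carbon, and the two share a double bond.

The drawing shows a closure of a six-membered ring by an aryl radical at an allyl group.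

What must change between the two drawings? C1-C3 forms. C1-C9 becomes single, and in the product C9 carries the unpaired electron. No bond breaks as drawn.

What has to be known next is geometry: how close do C1 and C3 stand at the saddle point, and how does C1-C9 look there? The computed saddle point shows C1-C3 of length 2.32 Å at the saddle and C1-C9 measuring 1.34 Å in the transition state. For comparison, the double bond shows C1-C9 measuring 1.32 Å at the reactant end. The other side of the step has a C1-C3 length of 1.51 Å in the path's last minimum and C1-C9 measuring 1.48 Å at the product end.

Lengths alone give no height, so energies are needed, and a careful reader asks what they refer to. All energies below use the setting: gas-phase electronic energy, with barriers counted from the reactant-side minimum. The origin of the energies and geometries is OrbMol v2, which is a neural network potential.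

How high is the climb to this saddle point? The computation shows a barrier of 7.8 kcal/mol. And where does the step come out? The ring closure has a reaction energy of -38.0 kcal/mol between the path's two minima. One starting conformer stands behind the barrier. The potential stands in for ωB97M-V with def2-TZVPD.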